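Read the groups off the drawing, `C[CH:2](C)[C:9](O)(C#N)[OH:8]>>N#C[C:9](O)=[O:8].C[CH2:2]C`: the carbon C9 carries a cyano group, two hydroxyl groups and an isopropyl group, and C2 is the isopropyl carbon bonded to C9, with two methyl groups and one hydrogen of its own. Steps of two public data sets, computed anew, with the same pattern of forming, breaking and order-changing bonds between the same elements make up its class. The reactant `C[CH:2](C)[C:9](O)([OH:8])C#N` is a geminal diol: a single neutral molecule with no formal charge on any atom and no ring. C9 bears no hydrogen. Its four single bonds run to C2, to the cyano carbon and to two oxygens. One of these oxygens is O8, which is bonded only to C9 and H8. The other hydroxyl group carries no label and keeps its bonds in this step. The named atoms lie in a chain from H8 through O8 and C9 to C2, and the neighbours of C2 as drawn are carbons and one hydrogen. The hydrogen H8 passes from oxygen to carbon: H8-O8 breaks and C2-H8 forms. In the same step C2-C9 breaks, and C9-O8 rises to a double bond. At the saddle point C2, C9, O8 and H8 make up a ring of four atoms. One molecule gives two. C9 now bears the carbonyl oxygen O8, the remaining hydroxyl group and the cyano group, in the carboxylic acid `N#C[C:9](=[O:8])O`, and C2 bears the former H8 in place of C9, in propane `CCC`. Counted from the minimum at the reactant end of the path: electronic energies, gas phase, geometries from B3LYP-D3(BJ)/def2-SVP throughout. At M06-2X/def2-TZVP this step's barrier is 84.2 kcal/mol, at ωB97M-V/def2-TZVP 83.8 kcal/mol: a move by -0.4 kcal/mol. Of its class 194 steps are computed alike: for them that move has a median of -0.3 kcal/mol, and eight of ten lie between -1.2 kcal/mol and 0.0 kcal/mol: this step lies inside that span. The class's median move, -0.3 kcal/mol, is small: what counts on a next step of this class computed alike is the allowance: the barrier at M06-2X/def2-TZVP with the median added came within 0.9 kcal/mol of the barrier at ωB97M-V/def2-TZVP in eight of ten or more of these steps. For this step too the sum came within the allowance: 83.9 kcal/mol, 0.1 kcal/mol from its barrier at ωB97M-V/def2-TZVP; with nothing added the two barriers lie 0.4 kcal/mol apart; this step is one of the 194 steps counted.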